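`Brc1ccc([C:7]#[N+:8][N-:3][C:9](c2ccccc2)=[O:4])cc1>>Brc1ccc(-[c:7]2[o:4][c:9](-c3ccccc3)[n:3][n:8]2)cc1`

`c1ccc([C:9](=[O:4])[N-:3][N+:8]#[C:7]c2ccco2)cc1>>c1ccc(-[c:9]2[o:4][c:7](-c3ccco3)[n:8][n:3]2)cc1`

Read from left to right, both reactions drawn here are of one class: each is a ring closure of an N-acyl nitrile imine to a 1,3,4-oxadiazole.

In the 4-bromophenyl member and the 2-furyl member alike, the working part is the same open chain of five atoms: C7, N8, N3, C9, O4. C7 is triply bonded to N8, N8 carries the positive charge and N3 the negative charge. C9 is a carbonyl carbon, with O4 as its oxygen and a plain phenyl group as its other substituent. That phenyl group stays on C9 in both members and takes no part in the change.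

To a synthetic chemist this is a simple ring closure, with the two ends of the chain meeting. The new bond is C7-O4, and no bond breaks as drawn. C9-O4 drops to a single bond, N3-C9 rises to a double bond, and C7-N8 drops to a double bond. Nothing enters and nothing leaves, and each product is an isomer of its starting material with no formal charges. The new ring has five atoms.

The one group that differs sits directly on C7, an atom that gains a bond. The 4-bromophenyl member has a benzene ring there, with bromine para to C7. The 2-furyl member has a furan ring there, joined through the carbon next to the furan oxygen. Each product is an oxadiazole that keeps its own group on C7 and the phenyl group on C9.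

The barriers are told in electronic energy, in the gas phase; one set of geometries, from B3LYP-D3(BJ)/def2-SVP, serves both levels; two barriers that lie 1.0 kcal/mol or less apart count as too close to call; a barrier means, for both members, the height above the reactant at its lowest located minimum.

For the 4-bromophenyl member the barrier at B3LYP-D3(BJ)/def2-SVP is 6.3 kcal/mol, for the 2-furyl member it is 5.9 kcal/mol: 0.4 kcal/mol apart, and so too close to call.

The 4-bromophenyl member comes to a barrier of 6.2 kcal/mol at B3LYP-D3(BJ)/def2-TZVP, the 2-furyl member to one of 4.9 kcal/mol; the 2-furyl member's is the lower by 1.3 kcal/mol.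

The change from B3LYP-D3(BJ)/def2-SVP to B3LYP-D3(BJ)/def2-TZVP moves the 4-bromophenyl member's barrier by -0.1 kcal/mol and the 2-furyl member's by -1.0 kcal/mol: the gap (the 2-furyl member's barrier less the 4-bromophenyl member's) goes from -0.4 kcal/mol to -1.3 kcal/mol and so moves by 0.9 kcal/mol.

Among 56 counted pairs that 53 reactions of the class form, the median size of a barrier's move is 0.2 kcal/mol, that of a gap's move 0.3 kcal/mol; 0.4 kcal/mol or less holds for eight of ten gaps; the order that is called at B3LYP-D3(BJ)/def2-SVP, in 28 pairs, stands at B3LYP-D3(BJ)/def2-TZVP in 28, is turned round in none and is too close to call in none; this pair is one of those counted.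

When a further pair of the class is taken up, the gap at B3LYP-D3(BJ)/def2-SVP stands for the gap at B3LYP-D3(BJ)/def2-TZVP, give or take 0.4 kcal/mol in eight cases of ten; a single barrier moves no further here than a gap: 0.2 kcal/mol in the median against 0.3 kcal/mol; what is counted is how the change of level carries through a pair, not the error of either level.

This pair's own move of the gap, 0.9 kcal/mol, lies beyond the 0.4 kcal/mol of eight in ten; the order of the two is too close to call at B3LYP-D3(BJ)/def2-SVP and called at B3LYP-D3(BJ)/def2-TZVP, with the 2-furyl member the lower.

How often such an estimate holds was counted on some computed cases of the class; for further cases it may hold less often.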